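Start with the two reactions as drawn. The diene `[CH2:9]=[CH:8][C:5](=[CH2:3])C` is common to both and carries a methyl group on C5. Its partner is `C/[CH:1]=[CH:7]/C=O` in the formyl member and `C/[CH:1]=[CH:7]/[N+](=O)[O-]` in the nitro member. Each partner has a methyl group on C1, and the one thing that varies is the group on C7.

Which bonds must change? Two new bonds form, C9-C1 and C3-C7. C1-C7, C9-C8 and C5-C3 drop to single bonds, and C8-C5 rises to a double bond. The varied group sits directly on an atom that gains a bond. In both members the reacting atoms form a ring of six atoms at the transition state, in an exo arrangement.

What should replacing the formyl group with the nitro group do? The forecaster reasoned that the question would come down to which group activates the alkene more. It thought the nitro group would be the much stronger acceptor. It expected that group to lower the alkene's empty orbital further and to narrow the gap to the filled diene orbital. The forecaster judged that the methyl on C1 would retard both members to a similar extent. The forecaster concluded that the nitro member would have the lower barrier and put a size on the gap.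

Unless something else is named, an energy here is an electronic energy at ωB97M-V/def2-TZVP on geometries from B3LYP-D3(BJ)/def2-SVP in the gas phase, and a barrier is counted from the separated molecules. The blind forecast that the nitro member would have the lower barrier holds: the barrier in electronic energy above the separated molecules at ωB97M-V/def2-TZVP//B3LYP-D3(BJ)/def2-SVP in the gas phase for the nitro member, 18.6 kcal/mol, is lower than that for the formyl member, 20.7 kcal/mol. As for the size of the gap, the blind forecast of 2.5 kcal/mol for the gap by which the nitro member would lie below the other, both barriers taken in electronic energy above the separated molecules at ωB97M-V/def2-TZVP//B3LYP-D3(BJ)/def2-SVP in the gas phase, came out 0.4 kcal/mol too large, which counts as a hit. In the calculation itself, the barrier in electronic energy above the separated molecules at ωB97M-V/def2-TZVP//B3LYP-D3(BJ)/def2-SVP in the gas phase of the formyl member lies 2.1 kcal/mol above that of the nitro member.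

What does each transition state look like? The bond orders are of Wiberg's kind, in the IAO basis and the charges are IAO charges, at B3LYP-D3(BJ)/def2-SVP. The transition state is early in both members.

The group that was changed stands on C7. The bond to ask about next is C3-C7, with C9-C1 as its counterpart. At the transition state of the formyl member, C3-C7 is less advanced than C9-C1. What charge does C7 itself carry? The charge on C7 at the transition state of the nitro member, -0.12 e, is more positive than that at the transition state of the formyl member, -0.21 e.

How evenly do the two forming bonds change? The synchronicity at the transition state of the nitro member, 0.80, is larger than that at the transition state of the formyl member, 0.73. The remaining reacting atoms and the mean progress of the bonds come next. The two members are about the same in the mean share of their change in bond order that the two forming bonds have made, the charge on C9, the charge on C3 and the charge on C1, all at the transition state.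

Where does the step end? Both members close to a six-membered ring, `C[C:5]1=[CH:8][CH2:9][C@H:1](C)[C@@H:7](C=O)[CH2:3]1` and `C[C:5]1=[CH:8][CH2:9][C@H:1](C)[C@@H:7]([N+](=O)[O-])[CH2:3]1`, with the double bond now between C5 and C8. The reaction energy in electronic energy between the separate, relaxed molecules of the two sides at ωB97M-V/def2-TZVP//B3LYP-D3(BJ)/def2-SVP in the gas phase for the nitro member, -49.7 kcal/mol, is lower than that for the formyl member, -42.6 kcal/mol. One more look at the two barriers closes the comparison. The barrier in electronic energy above the separated molecules at B3LYP-D3(BJ)/def2-SVP in the gas phase for the formyl member, 13.6 kcal/mol, is higher than that for the nitro member, 11.5 kcal/mol.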